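I start from the drawing: `O=[c:3]1[o:6][n:4][c:2](-[c:8]2ccc(C(F)F)s2)[o:9]1>>O=[C:3]=[O:6].FC(F)c1cc[c:8]([N:4]=[C:2]=[O:9])s1`. The reactant holds a five-membered ring of two carbons and three heteroatoms. C3 carries an exocyclic carbonyl oxygen and sits between O6 and O9. C2 sits between N4 and O9, and its substituent is a thiophene ring, attached through C8. That thiophene ring bears a difluoromethyl group on the other carbon next to sulfur. N4 and O6 are bonded to each other in the ring.

Now I list what must change. C8-C2 breaks. N4-O6 breaks. C3-O9 breaks. C8-N4 forms. That makes three bonds lost and one new bond. C2-O9 rises to a double bond, and O6-C3 rises to a double bond. C3 leaves with O6 and the carbonyl oxygen as carbon dioxide. The thiophene ring ends up on N4, and N4, C2 and O9 make up the isocyanate. As drawn, from left to right, this step is a loss of carbon dioxide from a dioxazolone to an isocyanate (the Lossen type).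

The structures are settled, and I turn to the energy. The saddle point and the minima on both sides were optimised at B3LYP-D3(BJ)/def2-SVP in the gas phase. Every other level here is a single point on those geometries. How high does the saddle point stand? How far does that number differ from level to level? The setting, unless another is named: electronic energy, B3LYP-D3(BJ)/def2-SVP, the gas phase, with a barrier measured from the reactant at its lowest located minimum.

I take the shifts one level at a time, and I begin on the same basis set. From B3LYP-D3(BJ)/def2-SVP to B3LYP/def2-SVP//B3LYP-D3(BJ)/def2-SVP the barrier, counted from the reactant at its lowest located minimum, moves by 0.3 kcal/mol: the two values count as about the same; both barriers are in electronic energy in the gas phase. Next I change the basis set alone. From B3LYP-D3(BJ)/def2-SVP to B3LYP-D3(BJ)/6-31G(d)//B3LYP-D3(BJ)/def2-SVP the barrier, counted from the reactant at its lowest located minimum, moves by 1.0 kcal/mol: the two values count as about the same; both barriers are in electronic energy in the gas phase. Now I go to a different functional on the original basis set. From B3LYP-D3(BJ)/def2-SVP to ωB97X-D/def2-SVP//B3LYP-D3(BJ)/def2-SVP the barrier, counted from the reactant at its lowest located minimum, rises by 7.1 kcal/mol; both barriers are in electronic energy in the gas phase. Then I keep that functional and change its basis set. From B3LYP-D3(BJ)/def2-SVP to ωB97X-D/def2-TZVP//B3LYP-D3(BJ)/def2-SVP the barrier, counted from the reactant at its lowest located minimum, rises by 4.0 kcal/mol; both barriers are in electronic energy in the gas phase.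

What are the barriers behind those shifts? Level after level on the same structures (the saddle point and the minima on both sides, from B3LYP-D3(BJ)/def2-SVP), the barrier in electronic energy above the reactant at its lowest located minimum in the gas phase reads 41.2 kcal/mol at B3LYP-D3(BJ)/def2-SVP, 41.5 kcal/mol at B3LYP/def2-SVP, 40.2 kcal/mol at B3LYP-D3(BJ)/6-31G(d), 48.3 kcal/mol at ωB97X-D/def2-SVP and 45.2 kcal/mol at ωB97X-D/def2-TZVP.

One question remains: what lies between the two sides, once the carbon dioxide and the isocyanate stand apart? I begin with a reaction energy of -40.3 kcal/mol between the separate, relaxed molecules of the two sides, in electronic energy at B3LYP-D3(BJ)/def2-SVP in the gas phase. Next comes a reaction energy of -43.8 kcal/mol between the separate, relaxed molecules of the two sides, in electronic energy at B3LYP/def2-SVP//B3LYP-D3(BJ)/def2-SVP in the gas phase. Then I have a reaction energy of -34.9 kcal/mol between the separate, relaxed molecules of the two sides, in electronic energy at B3LYP-D3(BJ)/6-31G(d)//B3LYP-D3(BJ)/def2-SVP in the gas phase. After that stands a reaction energy of -39.1 kcal/mol between the separate, relaxed molecules of the two sides, in electronic energy at ωB97X-D/def2-SVP//B3LYP-D3(BJ)/def2-SVP in the gas phase. I close on a reaction energy of -41.2 kcal/mol between the separate, relaxed molecules of the two sides, in electronic energy at ωB97X-D/def2-TZVP//B3LYP-D3(BJ)/def2-SVP in the gas phase.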